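What could the forecaster see? I start there. It had the drawn structures, the list of bonds that change, and the questions. It had no energy, no length, no bond order.

I look at the same drawing. The reactant is `[H]/N=[C:1](\[C:2](N)=O)[N:5](C)[C:4](C)=O`. C1 carries an imine nitrogen, the carbamoyl carbon C2 and the nitrogen N5. N5 carries a methyl group and the acetyl carbon C4. The products are `C[N:5]=[C:1]=N` and `C[C:4](=O)[C:2](N)=O`. I go through the changes one at a time. C2-C4 forms. C1-C2 breaks. N5-C4 breaks. The atoms C1, C2, C4 and N5 close a ring of four atoms at the transition state. The carbamoyl group moves from C1 across to C4, and what remains is the cumulated fragment.

Now the forecaster's reasoning. The forecaster pictured the step as a shift of the carbamoyl group through a tight cyclic array. It reasoned that C2 would have to keep partial bonding to both C1 and C4 while the angle at N5 is squeezed. It expected no real electronic help from such a shift. The forecaster thought that the carbonyl at C2 could take up electron density from the breaking bond, and it thought that the acetyl group would make C4 a reasonable place of attack. The forecaster judged that the cumulene and the conjugated dicarbonyl product would supply a driving force, but it expected the cost of the cyclic arrangement to remain. The barrier should therefore be high, in the forecaster's view.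

On geometry, the forecaster reasoned that C4 would have to pyramidalize before its bond to N5 lets go. The new bond should then be developed yet still long at the saddle point. The amide bond was expected to be stretched clearly beyond its resting value. The forecaster assumed that making and breaking would have come equally far, so it expected a central transition state.

That is the forecast. I move to the calculation and take geometry before energy.

I begin with the new bond. The optimised saddle point has C2-C4 at 1.94 Å at the transition state. The verdict on this distance: the forecast of 2.05 Å for C2-C4 came out 0.11 Å too long, which counts as a hit. For reference, the finished bond is C2-C4 at 1.55 Å at the product end of the path.

Next the amide bond. It starts as N5-C4 at 1.41 Å at the reactant end of the path. At the top of the path I find N5-C4 at 1.55 Å at the transition state. The forecast of 1.75 Å for N5-C4 came out 0.20 Å too long.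

The third bond had no guessed length. The calculation shows C1-C2 at 1.53 Å at the reactant end of the path and then C1-C2 at 2.16 Å at the transition state.

How far has each bond come? I need a definition: by bond order is meant the Wiberg bond order in the IAO basis, by charge the IAO charge, at B3LYP-D3(BJ)/def2-SVP. With that fixed, C2-C4 stands at 50% of its change in bond order at the transition state. Then C1-C2 stands at 75% of its change in bond order, and N5-C4 stands at 34% of its change in bond order. I note the sequence against the amide bond: at the transition state, C2-C4 is further along than N5-C4, and at the transition state, N5-C4 is less advanced than C1-C2. The fourth ring bond appears as N5-C1 with a bond order of 1.48 at the transition state.

What moves in the reaction mode? The saddle point has a single imaginary frequency of 647i cm-1. In it, C1-C2 makes up 50% of the stretching of the three forming and breaking bonds in the imaginary mode, and C2-C4 makes up 41% of the stretching of the three forming and breaking bonds in the imaginary mode. By contrast, N5-C4 makes up 9% of the stretching of the three forming and breaking bonds in the imaginary mode.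

Where on the path does the saddle point lie? Over the ring, the three forming and breaking bonds have made 53% of their change in bond order on average at the transition state. As to position, the blind forecast that the transition state would be central holds: the saddle point is central.

Only the energies are left. One convention: the level is ωB97M-V/def2-TZVP//B3LYP-D3(BJ)/def2-SVP in the gas phase and the energies are given in electronic energy, unless something else is named; a barrier is counted from the minimum at the reactant end of the path. The two ends of the path are linked by a reaction energy in electronic energy between the minima at the two ends of the path at ωB97M-V/def2-TZVP//B3LYP-D3(BJ)/def2-SVP in the gas phase that comes to 21.6 kcal/mol. That is uphill, so the forecaster's guess that the products would supply a driving force does not hold at this level. How high is the climb? The four-atom ring comes with a 79.4 kcal/mol barrier in electronic energy above the minimum at the reactant end of the path at ωB97M-V/def2-TZVP//B3LYP-D3(BJ)/def2-SVP in the gas phase. For the height, the blind forecast of 45.0 kcal/mol for the barrier in electronic energy above the minimum at the reactant end of the path at ωB97M-V/def2-TZVP//B3LYP-D3(BJ)/def2-SVP in the gas phase came out 34.4 kcal/mol too low.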